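Which bonds have to be made and broken to get from left to right in `C/[N:6]=[C:8](\C1OCCO1)[O:1][c:5]1ccccc1>>C[N:6]([C:8](C1OCCO1)=[O:1])[c:5]1ccccc1`?

The step drawn here, read from left to right, is a Chapman rearrangement.

Two bonds change outright: C5-N6 forms and C5-O1 breaks. Two others change their order: O1-C8 rises to a double bond and C8-N6 drops to a single bond. All four lie in one molecule, and the left and right sides hold the same atoms, with no partner coming in.

Now the reactant, atom by atom. C8 has three neighbours: N6, joined by a double bond; O1, joined by a single bond; and a carbon of a five-membered ring. N6 has two neighbours, C8 and a methyl group. O1 also has two, C8 and C5. C5 is the carbon of a phenyl ring that bears O1, and the other five carbons of that ring each bear a hydrogen. The molecule is therefore an imidate with a phenyl group on its oxygen.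

The five-membered ring is a dioxolane of two oxygens and three carbons. Its carbon between the two oxygens bears one hydrogen and is the one bonded to C8, and its other two carbons are methylene groups. Its oxygens are separate from O1 and carry no labels. None of the bonds in this ring changes, and the methyl group remains on N6.

The product is an amide. Its new bond joins N6 to the phenyl carbon C5, so N6 now bears the methyl group, the phenyl group and C8, while C8 bears O1 as a carbonyl oxygen and the dioxolane ring.

The geometries come from B3LYP-D3(BJ)/def2-SVP; the barriers, electronic energies in the gas phase, count from the reactant at its lowest located minimum.

-2.9 kcal/mol: by so much this step's barrier moves from M06-2X/def2-TZVP, 44.9 kcal/mol, to ωB97M-V/def2-TZVP, 42.0 kcal/mol.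

The class's own record, 117 steps computed alike: a median move of -3.1 kcal/mol, eight of ten from -3.9 kcal/mol to -2.7 kcal/mol: this step lies inside that span.

In eight of ten or more of these steps the class's median, added to the barrier at M06-2X/def2-TZVP, gave the barrier at ωB97M-V/def2-TZVP to within 0.8 kcal/mol: on a next step of the class computed alike allow for that much.

On this step itself 44.9 kcal/mol with the median added gives 41.8 kcal/mol, 0.2 kcal/mol from the 42.0 kcal/mol at ωB97M-V/def2-TZVP: within that allowance; with nothing added the two barriers lie 2.9 kcal/mol apart; this step is one of the 117 steps counted.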